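In `CC[C:2]#[N+:1][CH2-:3].C1CC1[CH:4]=[CH2:6]>>CC[C:2]1=[N:1][CH2:3][CH2:6][C@H:4]1C1CC1` an ethyl group sits on C2, and C3 is a bare methylene end bound to N1. The alkene partner has C6 as its terminal methylene and carries a cyclopropyl group on C4. The second reaction, `CC[C:2]#[N+:1][CH2-:3].CC(=O)O[CH:4]=[CH2:6]>>CC[C:2]1=[N:1][CH2:3][CH2:6][C@H:4]1OC(C)=O`, keeps the ethyl group and the methylene end and puts an acetoxy group on C4, bound through its oxygen. The one change sits directly on an atom that gains a bond: C2-C4 forms at C4, and C3-C6 forms at the terminal carbon.

What should the change do to the barrier? The forecaster reasoned that the shared partner would react mainly through its highest occupied orbital into the empty orbital of the alkene. An alkene poorer in electrons should then react with a lower barrier. The forecaster argued that the acetoxy oxygen would pull electrons through the sigma bonds and would polarize the alkene in the direction the addition wants. It thought the cyclopropyl group would enrich the alkene with no such pull. It also expected the three-membered ring to resist the approach of C2 to C4 beyond what the oxygen would. The forecaster concluded that the acetoxy member would have the lower barrier. It expected the gap between the members to be small.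

Unless something else is named, barriers are counted from the separated molecules and given in electronic energy, in the gas phase, at ωB97M-V/def2-TZVP//B3LYP-D3(BJ)/def2-SVP. On the direction of the effect, the blind forecast that the acetoxy member would have the lower barrier holds: the barrier in electronic energy above the separated molecules at ωB97M-V/def2-TZVP//B3LYP-D3(BJ)/def2-SVP in the gas phase for the acetoxy member, 4.7 kcal/mol, is lower than that for the cyclopropyl member, 6.7 kcal/mol. The blind forecast of 1.5 kcal/mol for the gap by which the acetoxy member would lie below the other, both barriers taken in electronic energy above the separated molecules at ωB97M-V/def2-TZVP//B3LYP-D3(BJ)/def2-SVP in the gas phase, came out 0.5 kcal/mol too small, which counts as a hit. Taking the pair from one member to the other, the barrier in electronic energy above the separated molecules at ωB97M-V/def2-TZVP//B3LYP-D3(BJ)/def2-SVP in the gas phase of the acetoxy member lies 2.0 kcal/mol below that of the cyclopropyl member.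

Next comes the transition state of each member. By bond order is meant the Wiberg bond order in the IAO basis, by charge the IAO charge, at B3LYP-D3(BJ)/def2-SVP. The optimised structures have 2.43 Å for C2-C4 and 2.49 Å for C3-C6 at the transition state of the cyclopropyl member, beside 2.40 Å for C2-C4 and 2.49 Å for C3-C6 at the transition state of the acetoxy member. At the transition state of the cyclopropyl member, C3-C6 and C2-C4 are about equally far along, and at the transition state of the acetoxy member, C3-C6 and C2-C4 are about equally far along. The transition state is early in both members.

What charge sits on the atom that carries the group? The charge on C4 at the transition state of the cyclopropyl member, -0.14 e, is more negative than that at the transition state of the acetoxy member, 0.02 e. For the other reacting atoms and the distance at the terminal carbon, the two members are about the same in the C3-C6 distance, the charge on C2, the charge on C3 and the charge on C6, all at the transition state.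

Where does the step end? Here the reaction energy in electronic energy between the separate, relaxed molecules of the two sides at ωB97M-V/def2-TZVP//B3LYP-D3(BJ)/def2-SVP in the gas phase for the cyclopropyl member, -77.7 kcal/mol, and that for the acetoxy member, -78.5 kcal/mol, are about the same.

On the same structures, the barrier in electronic energy above the separated molecules at B3LYP-D3(BJ)/def2-SVP in the gas phase for the acetoxy member, 1.7 kcal/mol, is lower than that for the cyclopropyl member, 4.1 kcal/mol.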